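`COC(=O)[C:2]1=[CH:6][CH:1]=[CH:4][CH2:3][S:8]1>>COC(=O)[C:2](/[CH:6]=[CH:1]\[CH:4]=[CH2:3])=[S:8]`

`O=C(C(F)(F)F)[C:2]1=[CH:6][CH:1]=[CH:4][CH2:3][S:8]1>>O=C(C(F)(F)F)[C:2](/[CH:6]=[CH:1]\[CH:4]=[CH2:3])=[S:8]`

The pair shown is made of two reactions of a single class: from left to right as drawn, a six-electron ring opening of a 2H-thiopyran, in which the bond from sulfur to the saturated ring carbon breaks, to an open-chain thiocarbonyl compound with a cis middle double bond each time.

One group is exchanged between the two reactions: the methoxycarbonyl member carries a methoxycarbonyl group at the position where the trifluoroacetyl member carries a trifluoroacetyl group. On the left-hand side of each reaction stands a six-membered ring of one sulfur atom and five carbon atoms, with two carbon-carbon double bonds. Within this ring, the double bonds are C2-C6 and C1-C4, and the methylene carbon C3 links C4 to S8. On the right-hand side of each reaction stands an open chain. The bond changes are the same in both members. S8-C3 breaks. S8-C2 rises to a double bond, the thiocarbonyl bond at one end of the chain. C3-C4 rises to a double bond, with C3 as the methylene end of the chain. C1-C6 also rises to a double bond. C4-C1 drops to a single bond, and so does C6-C2. The exchanged group sits on C2 on each side: in the ring, on the carbon bonded to S8; in the chain, on the thiocarbonyl carbon. C2 is thus itself an atom whose bonds change, and the carbonyl carbon of the group is directly attached to it.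

Neither kind of energy has structures of its own: structures and harmonic frequencies are those of B3LYP-D3(BJ)/def2-SVP; lower means more negative or less positive, and a lower member is named only where the two differ by more than 1.0 kcal/mol; neither the level nor the medium changes: each number is a reaction energy at B3LYP-D3(BJ)/def2-SVP in the gas phase; both reaction energies are defined alike: the difference between the reactant and the product, each at its lowest located minimum, with the left-hand side subtracted; in the free energies the temperature is 298.15 K and each molecule is an ideal gas at 1 atm. In electronic energy the methoxycarbonyl member shows a reaction energy of 19.2 kcal/mol, the trifluoroacetyl member one of 20.3 kcal/mol: the methoxycarbonyl member is lower in reaction energy by 1.1 kcal/mol. In free energy, 16.5 kcal/mol is computed as the reaction energy of the methoxycarbonyl member, 17.2 kcal/mol as that of the trifluoroacetyl member; the two differ by 0.7 kcal/mol: too close to call. Subtracting the methoxycarbonyl member's reaction energy from the trifluoroacetyl member's gives the energy of a formal exchange: the trifluoroacetyl member's reaction forwards, the methoxycarbonyl member's backwards. From electronic energy to free energy, -2.7 kcal/mol is the shift of the methoxycarbonyl member's reaction energy and -3.1 kcal/mol that of the trifluoroacetyl member's; the difference was +1.1 kcal/mol and becomes +0.7 kcal/mol: a change of 0.4 kcal/mol. From 205 reactions of this class 222 pairs were formed and counted: this change of the kind of energy shifts a reaction energy by 2.8 kcal/mol and the difference within a pair by 0.3 kcal/mol, median sizes; in eight pairs out of ten the difference changes by at most 0.6 kcal/mol; 181 pairs can be ranked in electronic energy, and in free energy the ranking is unchanged in 171, reversed in none and lost, as too close, in 10; this pair is part of that count. Looking ahead to the next pair of this class, no correction is applied: the difference in electronic energy is taken over in free energy, and eight times out of ten that misses by 0.6 kcal/mol or less; in 171 of the 181 ranked pairs the lower member stays the same; one reaction energy alone shifts by 2.8 kcal/mol in the median, at least double the 0.3 kcal/mol of a difference; the accuracy of the harmonic treatment is not what these counts test. Carried over unchanged, this pair's difference would be off by 0.4 kcal/mol, within the 0.6 kcal/mol allowed; the methoxycarbonyl member lies lower in electronic energy, while in free energy no lower member can be named.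

How often such an estimate holds was counted on some computed cases of the class; for further cases it may hold less often.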